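Student: In `c1c([c:1](c[nH]c1/C=C/c1ccccc1OC)[O-:6])=O.[Br:3][CH2:8]C=C>>c1cc(c(/C=C/c2cc([c:1](c[nH]2)[O:6][CH2:8]C=C)=O)cc1)OC.[Br-:3]`, how high is the barrier, and how stretched are the changing bonds at the saddle point?

Tutor: Let us take it slowly, in the forecaster's company. On seeing the structures, the forecaster pictured the anionic O6 attacking C8 from the rear and expelling bromide in one step. As drawn, the step is a displacement of halide from an alkyl halide by an aryloxide. Look at the two partners as drawn. The substrate has a six-membered ring with a styryl arm, and its C1 bears the anionic oxygen O6. In the allyl bromide, the methylene carbon C8 carries Br3.

The forecaster thought the charge on O6 would be spread into the ring and, mistakenly, onto the neighbouring carbonyl oxygen, which is cross-conjugated with O6 and cannot take that charge by resonance. It reasoned that the styryl arm would extend this spreading somewhat. That should make O6 a weaker nucleophile and raise the barrier. The forecaster expected the two partners to be fairly well bound through ion-dipole attraction, and it reasoned that the climb would have to begin from that attraction. Against that, the forecaster argued that the vinyl group's pi system should help at the transition state. It thought the primary carbon C8 should be easy to reach and that bromide should leave readily. From these pulls the forecaster guessed one figure for the barrier. The forecaster pictured C8-Br3 stretched and O6-C8 still long at the transition state, and it guessed a figure for each length.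

Now to the calculation. Both geometries and energies were computed with a neural network potential named OrbMol v2. Barriers count from the two partners' complex, as gas-phase electronic energy, unless noted.

How high is the climb, then? The computation yields a barrier of 9.9 kcal/mol. The blind forecast of 13.0 kcal/mol for the barrier turned out 3.1 kcal/mol too high. The barrier rests on one starting conformer.

Next come the bonds themselves. Charges and Wiberg bond orders are from GFN2-xTB. The optimised structure shows an O6-C8 bond order of 0.23 at the saddle and a C8-Br3 bond order of 0.49, next to a C1-O6 bond order of 1.36. As for the two partners, the substrate has given up charge at the transition state, and the allyl bromide has taken up charge at the transition state.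

What about the lengths? C8-Br3 breaks in this step. The computed geometries give a C8-Br3 length of 1.98 Å at the reactant end of the path and C8-Br3 measuring 2.43 Å in the transition state. The forecast of 2.32 Å for C8-Br3 came out 0.11 Å too short.

O6-C8 forms in the same step. Here the computation yields O6-C8 measuring 1.42 Å at the path's end and O6-C8 measuring 2.12 Å at the transition state. The guess of 2.03 Å for O6-C8 ended up 0.09 Å too short. The potential aims to copy ωB97M-V in def2-TZVPD.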